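The bonds to be made and broken are named by the atom labels of the reaction `C[C@:5]1(c2c(F)c(F)c(F)c(F)c2F)[CH2:2][C:1](=O)[O:4]1>>C[C:5](c1c(F)c(F)c(F)c(F)c1F)=[CH2:2].O=[C:1]=[O:4]`. The step drawn here, read from left to right, is a loss of carbon dioxide from a beta-lactone ([2+2] cycloreversion to an alkene). The reactant, `C[C@:5]1(c2c(F)c(F)c(F)c(F)c2F)[CH2:2][C:1](=O)[O:4]1`, holds a four-membered ring of three carbons and one oxygen. C1 is the carbonyl carbon of that ring: it is bonded to C2 and to the ring oxygen O4, and it carries a second oxygen outside the ring through a double bond. C2 is a methylene carbon that links C1 to C5. C5 is bonded to O4 and C2 and also carries a methyl group and a pentafluorophenyl ring, whose five remaining ring carbons each bear one fluorine. The drawing marks C5 as a stereocentre. Two ring bonds break, C2-C1 and C5-O4. The other two ring bonds remain and each gains a second bond: C2-C5 rises to a double bond, and O4-C1 rises to a double bond. No pair of atoms that is unbonded in the reactant is bonded on the product side. Two molecules stand on the right. The first is the alkene `C[C:5](c1c(F)c(F)c(F)c(F)c1F)=[CH2:2]`, in which C2 is a methylene end and the drawing marks no stereocentre at C5. The second is carbon dioxide, `O=[C:1]=[O:4]`, in which C1 is double-bonded to O4 and to the oxygen that was the carbonyl oxygen of the reactant. Both levels are run on one set of geometries, from B3LYP-D3(BJ)/def2-SVP; the comparison is of electronic energies in the gas phase; by reaction energy is meant the difference between the separate, relaxed molecules of the two sides. The reaction energy of this step is -14.6 kcal/mol at B3LYP/def2-SVP, -10.5 kcal/mol at B3LYP-D3(BJ)/def2-SVP: the reaction energy shifts by +4.1 kcal/mol. Within the class, over 172 counted steps, shifts run from +3.4 kcal/mol to +4.8 kcal/mol in eight cases of ten, with a median of +4.2 kcal/mol; among those counted, this step lies inside that span. For a further step in this class, add 4.2 kcal/mol to the value at B3LYP/def2-SVP, and the result estimates that step's reaction energy at B3LYP-D3(BJ)/def2-SVP, with a margin of 0.8 kcal/mol, that span's farthest reach from its median; what the margin covers is the shift's spread among the counted steps, not the error of either level. Applied to this step, the rule turns -14.6 kcal/mol into -10.4 kcal/mol (plus 4.2 kcal/mol); the value computed at B3LYP-D3(BJ)/def2-SVP is -10.5 kcal/mol, a gap of 0.1 kcal/mol, inside the margin.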